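`Clc1ccc([C:8]#[N+:5][S-:6])cc1.CCO[C:4]#[CH:1]`

Notes to self, reading the drawing. C8 carries a para-chlorophenyl ring, joined directly through a ring carbon, with the chlorine opposite that point of attachment. C8 is triply bonded to N5, which has a formal plus charge, and N5 carries S6, a terminal sulfur with a formal minus charge. Nothing else sits on N5 or S6. That gives the whole of the sulfur partner, `[S-][N+]#Cc1ccc(Cl)cc1`: an unbranched carbon, nitrogen and sulfur chain on the aryl ring.

The other partner is `[CH:1]#[C:4]OCC`. C4 carries an ethoxy group through its oxygen, and a triple bond joins C4 to C1. C1 has only a hydrogen on it, and that makes it the terminal end of the triple bond. Of the two carbons, then, one bears oxygen and the other bears hydrogen.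

The whole change, with labels on the reacting atoms: `Clc1ccc([C:8]#[N+:5][S-:6])cc1.CCO[C:4]#[CH:1]>>CCO[c:4]1[s:6][n:5][c:8](-c2ccc(Cl)cc2)[cH:1]1`. Two bonds form: C8-C1 forms between the aryl-bearing carbon and the hydrogen-bearing carbon, and S6-C4 forms between the sulfur and the ethoxy-bearing carbon. Nothing breaks outright. C8-N5 and C1-C4 each go from a triple bond as drawn to a bond of the new ring.

The product, `CCO[c:4]1[cH:1][c:8](-c2ccc(Cl)cc2)[n:5][s:6]1`, is an isothiazole, a five-membered ring with sulfur and nitrogen as neighbours. Going round the ring: S6, N5, C8, C1, C4, and back to S6. The ethoxy group stays on C4, now the ring carbon next to S6. The para-chlorophenyl ring stays on C8, now the ring carbon next to N5. The hydrogen stays on C1, which lies between C4 and C8. The ethyl part and the chlorine stand apart from every bond that changes.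

This reaction's class has a card, which rests on 41 reactions of our own computing; each is, as drawn, a 1,3-dipolar cycloaddition of a nitrile sulfide to an alkyne, and has a path that joins its two ends; all of them are computed here along the path that bonds the substituted carbon of the alkyne to the sulfur end of the dipole, and pair a nitrile sulfide with a terminal alkyne; the card was counted without this reaction, of which the same holds. The level is ωB97M-V/def2-TZVP//B3LYP-D3(BJ)/def2-SVP in the gas phase, the energies are electronic, and a barrier counts from the separated molecules. On the card the middle eight tenths of the barriers run from 5.6 kcal/mol to 11.5 kcal/mol, around a median of 8.4 kcal/mol: that median is the estimate for this reaction. As an estimate for a member left out, the median of the others has a mean absolute error of 1.9 kcal/mol; for 44% of the members it lies within two kcal/mol. Computed for this reaction itself, the barrier is 10.3 kcal/mol. This barrier lies inside the span in which eight of ten of the card's barriers lie. The estimate came out 1.9 kcal/mol too low, a miss about as large as the card's mean error of 1.9 kcal/mol. At the saddle point, C8-C1: between 2.16 Å and 2.36 Å in eight of ten of the card's reactions, 2.24 Å in their median, which is the estimate, 2.06 Å in the calculation, 0.18 Å apart; S6-C4: between 2.71 Å and 3.32 Å in eight of ten of the card's reactions, 2.85 Å in their median, which is the estimate, 3.53 Å in the calculation, 0.68 Å apart. Of the two forming bonds, estimate and calculation have the same one as the longer: S6-C4. The saddle point is early, judged by how far the bond changes have come.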